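Start with the drawing, since it is all a reader has: `Fc1c(F)c(F)c([N:3]=[N+:6]=[N-:8])c(F)c1F.O=[N+]([O-])[CH:2]=[CH2:1]>>O=[N+]([O-])[C@@H:2]1[N:8]=[N:6][N:3](c2c(F)c(F)c(F)c(F)c2F)[CH2:1]1`. On the left, N3 carries a pentafluorophenyl ring. N6 stands in the middle of the azide with a formal positive charge, and the terminal N8 bears a formal negative charge. On the other molecule, C2 carries the nitro group and C1 is a methylene end. On the right, N3-C1 and N8-C2 are new bonds, and C1-C2 and N3-N6 each drop to a single bond. The product holds a five-membered ring. The step drawn here, read from left to right, is a 1,3-dipolar cycloaddition of an azide to an alkene.

What has to be known before anyone quotes a barrier for this step? Which kind of energy is meant, counted from where, and with which method? One convention comes first: unless the sentence names something else, read every energy as electronic energy at ωB97M-V/def2-TZVP on geometries from B3LYP-D3(BJ)/def2-SVP in the gas phase and every barrier as measured from the separated molecules. On that footing, the calculation gives a 14.9 kcal/mol barrier above the separated molecules, in electronic energy at ωB97M-V/def2-TZVP//B3LYP-D3(BJ)/def2-SVP in the gas phase.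

Is a bare electronic energy enough? A sceptic asks about zero-point energy next. With that term included, the step has a 16.2 kcal/mol barrier above the separated molecules, in electronic energy with zero-point energy at ωB97M-V/def2-TZVP//B3LYP-D3(BJ)/def2-SVP in the gas phase. The enthalpy of activation is the difference in enthalpy between the saddle point and the separated reactants. For this step it comes out as a 15.6 kcal/mol barrier above the separated molecules, in enthalpy at ωB97M-V/def2-TZVP//B3LYP-D3(BJ)/def2-SVP in the gas phase.

What about free energy, the quantity tied to a rate? The harmonic treatment brings a 28.7 kcal/mol barrier above the separated molecules, in free energy (harmonic, 1 atm) at ωB97M-V/def2-TZVP//B3LYP-D3(BJ)/def2-SVP in the gas phase. Does the handling of the low modes matter? Treated after Grimme, they bring a 30.0 kcal/mol barrier above the separated molecules, in free energy (low modes after Grimme, 1 atm) at ωB97M-V/def2-TZVP//B3LYP-D3(BJ)/def2-SVP in the gas phase. And the standard state? Changing it in the harmonic treatment brings a 26.8 kcal/mol barrier above the separated molecules, in free energy (harmonic, 1 M) at ωB97M-V/def2-TZVP//B3LYP-D3(BJ)/def2-SVP in the gas phase. Changing it with the Grimme treatment brings a 28.1 kcal/mol barrier above the separated molecules, in free energy (low modes after Grimme, 1 M) at ωB97M-V/def2-TZVP//B3LYP-D3(BJ)/def2-SVP in the gas phase.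

Now hold the structures still and change the method: what happens to the electronic barrier? Here, on the geometries optimised at B3LYP-D3(BJ)/def2-SVP, the saddle point's and those of the minima on both sides, the barrier in electronic energy above the separated molecules in the gas phase comes to 9.9 kcal/mol at B3LYP-D3(BJ)/def2-SVP, 15.1 kcal/mol at B3LYP/6-31G(d), 9.3 kcal/mol at PBE0-D3(BJ)/def2-SVP and 14.9 kcal/mol at ωB97M-V/def2-TZVP. Each figure can also be checked against the level that produced the geometries. In one case, set against B3LYP-D3(BJ)/def2-SVP, B3LYP/6-31G(d)//B3LYP-D3(BJ)/def2-SVP raises the barrier, counted from the separated molecules, by 5.2 kcal/mol; both barriers are in electronic energy in the gas phase. In the other, set against B3LYP-D3(BJ)/def2-SVP, PBE0-D3(BJ)/def2-SVP//B3LYP-D3(BJ)/def2-SVP moves the barrier, counted from the separated molecules, by 0.6 kcal/mol: the two values count as about the same; both barriers are in electronic energy in the gas phase.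

One question remains about the barrier: does a surrounding medium change it? For the polar solvent, going from the gas phase to a conductor-like polarizable continuum model of acetonitrile at B3LYP-D3(BJ)/def2-SVP, in electronic energy, moves the barrier, counted from the separated molecules, by 0.5 kcal/mol: the two values count as about the same. With the second model, going from the gas phase to the SMD (solvation model based on density) continuum model of acetonitrile at B3LYP-D3(BJ)/def2-SVP, in electronic energy, lowers the barrier, counted from the separated molecules, by 1.2 kcal/mol. For the other solvent, going from the gas phase to a conductor-like polarizable continuum model of toluene at B3LYP-D3(BJ)/def2-SVP, in electronic energy, moves the barrier, counted from the separated molecules, by 0.4 kcal/mol: the two values count as about the same. With its second model, going from the gas phase to the SMD (solvation model based on density) continuum model of toluene at B3LYP-D3(BJ)/def2-SVP, in electronic energy, moves the barrier, counted from the separated molecules, by 1.0 kcal/mol: the two values count as about the same.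

Where does the step lead? The path has a -22.0 kcal/mol reaction energy between the minima at the two ends of the path, in electronic energy at ωB97M-V/def2-TZVP//B3LYP-D3(BJ)/def2-SVP in the gas phase. It also has a -17.3 kcal/mol reaction energy between the minima at the two ends of the path, in electronic energy at B3LYP-D3(BJ)/def2-SVP in the gas phase.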